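Two bonds to make and one to break in `N#C[N:10]=[C:2]=[N:6]C#N.C[C:1](=[O:7])[OH:3]>>C[C:1]([O:7]/[C:2]([NH:10]C#N)=[N:6]\C#N)=[O:3]`: N10-H3 and C2-O7 form, and O3-H3 breaks. Read it as the acid `C[C:1](=[O:7])[OH:3]` adding across the carbodiimide `N#C[N:10]=[C:2]=[N:6]C#N`: H3 moves from O3 to N10, while O7 attaches to C2. N10-C2 and C1-O7 drop to single bonds, and C1-O3 rises to a double bond.

Now make one change. The cyano group on N10 is swapped for a methoxymethyl group, which gives `COCN=[C:2]=[N:10]COC`, and the acid stays as it is. The other nitrogen carries the same group as N10 in each partner. The swap sits directly on N10, an atom that gains a bond, and N10 is joined to C2, the atom that takes up O7. What does this do to the barrier? How long are the three reacting bonds at the saddle point in each case? How far has each one come, and how evenly? Where does each step end?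

For the energies, the level here is ωB97M-V/def2-TZVP//B3LYP-D3(BJ)/def2-SVP in the gas phase and the kind of energy electronic energy, save where another is named; a barrier is measured from the complex of the two partners. In the calculation, going from the cyano member to the methoxymethyl member raises the barrier in electronic energy above the complex of the two partners at ωB97M-V/def2-TZVP//B3LYP-D3(BJ)/def2-SVP in the gas phase by 5.0 kcal/mol, from 12.6 kcal/mol to 17.6 kcal/mol.

Now the saddle points, bond by bond. To talk about how far a bond has changed, by bond order is meant the Wiberg bond order in the IAO basis, at B3LYP-D3(BJ)/def2-SVP. Start at the atom that carries the group, N10, where H3 has to arrive. In the optimised structures, N10-H3 at the transition state of the cyano member, 1.70 Å, is longer than that bond at the transition state of the methoxymethyl member, 1.18 Å. H3 comes from O3, and O3-H3 is the bond to check then. Here O3-H3 at the transition state of the methoxymethyl member, 1.32 Å, is longer than that bond at the transition state of the cyano member, 1.01 Å. That leaves the bond from the acid's other oxygen, C2-O7, at the carbon next to N10: C2-O7 at the transition state of the methoxymethyl member, 2.08 Å, is longer than that bond at the transition state of the cyano member, 1.93 Å.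

Inside each member the bonds can be set against each other. At the transition state of the cyano member, O3-H3 is less advanced than C2-O7. On the other side, N10-H3 is further along than C2-O7 at the transition state of the methoxymethyl member, and at the transition state of the methoxymethyl member, O3-H3 is further along than C2-O7. O3-H3 and N10-H3 are about equally far along at the transition state of the methoxymethyl member.

Taking the three bonds as a set, how much of the change has been made at the saddle point? The mean share of their change in bond order that the three forming and breaking bonds have made at the transition state of the methoxymethyl member, 48%, is larger than that at the transition state of the cyano member, 19%. Placed along the path, the transition state of the cyano member is early, and the transition state of the methoxymethyl member is central. How evenly do the bonds move? The synchronicity at the transition state of the methoxymethyl member, 0.77, is larger than that at the transition state of the cyano member, 0.69. Where does each step end? As computed, the reaction energy in electronic energy between the minima at the two ends of the path at ωB97M-V/def2-TZVP//B3LYP-D3(BJ)/def2-SVP in the gas phase for the cyano member, -16.3 kcal/mol, is lower than that for the methoxymethyl member, -8.7 kcal/mol.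

Back to the bond that the acid has to give up. Does the barrier go along with the O3-H3 distance at the transition state?

In this pair the lower barrier in electronic energy above the complex of the two partners at ωB97M-V/def2-TZVP//B3LYP-D3(BJ)/def2-SVP in the gas phase goes with the shorter O3-H3 distance at the transition state.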